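`FC(F)(F)[C:5]([CH:9]=[CH2:6])=[CH2:1].O=C1OC[CH:2]=[CH:4]1`

Student: When someone quotes "the barrier" of this cycloaddition, which number is meant?

Let us begin with the bonds. Two new bonds close a ring: C6-C4 forms and C1-C2 forms. Within the diene `[CH2:6]=[CH:9][C:5](=[CH2:1])C(F)(F)F`, C6-C9 drops to a single bond and C5-C1 drops to a single bond, while C9-C5 rises to a double bond. In the lactone `O=C1[CH:4]=[CH:2]CO1`, C4-C2 drops to a single bond. The trifluoromethyl group stands on C5, and C4 is the carbon next to the carbonyl group. At the transition state the reacting atoms form a ring of six atoms, and its shape is endo. The product is `O=C1OC[C@@H]2CC(C(F)(F)F)=CC[C@H]12`.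

That is one saddle point. How high does it lie, and counted from where? A convention is needed before any energy is named: unless something else is named, an energy here is an electronic energy at ωB97M-V/def2-TZVP on geometries from B3LYP-D3(BJ)/def2-SVP in the gas phase, and a barrier is counted from the separated molecules. With that settled, the calculation gives a barrier in electronic energy above the separated molecules at ωB97M-V/def2-TZVP//B3LYP-D3(BJ)/def2-SVP in the gas phase that comes to 18.8 kcal/mol.

Now the starting point of the count. What does the climb amount to when the count starts where the two molecules already lie side by side? For the same saddle point one finds a barrier in electronic energy above the complex of the two partners at ωB97M-V/def2-TZVP//B3LYP-D3(BJ)/def2-SVP in the gas phase that comes to 22.9 kcal/mol. Both numbers describe the same structure; they differ in their zero.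

How far apart do the two zeros lie at the level that supplied the geometries? There, counted from the complex of the two partners the barrier in electronic energy at B3LYP-D3(BJ)/def2-SVP in the gas phase is 6.0 kcal/mol higher than counted from the separated molecules. The depth of the complex is no sharp number here: in a double-zeta basis close partners borrow each other's basis functions, and that lowers both the complex and the transition state by a few kcal/mol against the separated molecules.

Next the level of theory. What do other levels say about unchanged geometries? In the side-by-side view, keeping the structures of the saddle point and of the minima on both sides as B3LYP-D3(BJ)/def2-SVP gave them, the barrier in electronic energy above the separated molecules in the gas phase is 11.2 kcal/mol at B3LYP-D3(BJ)/def2-SVP, 16.3 kcal/mol at M06-2X/6-311+G(d,p), 9.8 kcal/mol at PBE0-D3(BJ)/def2-SVP and 18.8 kcal/mol at ωB97M-V/def2-TZVP. Set against the geometry's own level, each has its shift. For one of them, in electronic energy in the gas phase, the change from B3LYP-D3(BJ)/def2-SVP to M06-2X/6-311+G(d,p)//B3LYP-D3(BJ)/def2-SVP raises the barrier, counted from the separated molecules, by 5.1 kcal/mol. For the other, in electronic energy in the gas phase, the change from B3LYP-D3(BJ)/def2-SVP to PBE0-D3(BJ)/def2-SVP//B3LYP-D3(BJ)/def2-SVP lowers the barrier, counted from the separated molecules, by 1.5 kcal/mol.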